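Methyl member: `C=CC[N+:8](=[CH2:2])[O-:1].C[C:7]#[CH:6]>>C=CC[N:8]1[CH2:2][C:7](C)=[CH:6][O:1]1`. Bromo member: `C=CC[N+:8](=[CH2:2])[O-:1].Br[C:7]#[CH:6]>>C=CC[N:8]1[CH2:2][C:7](Br)=[CH:6][O:1]1`. One class holds both reactions shown: taken from left to right as drawn, either one is a 1,3-dipolar cycloaddition of a nitrone to an alkyne.

The single change: C7 carries a methyl group in the methyl member and a bromo group in the bromo member. The left-hand side of each holds two molecules. One is the nitrone, with an allyl group on N8, the methylene end C2 double-bonded to N8, a positive formal charge on N8 and a negative one on O1. The other is a terminal alkyne, C7 triple-bonded to C6. The right-hand side of each is one neutral molecule with a five-membered ring running N8, C2, C7, C6, O1. Two bonds are new there: C2-C7 and O1-C6. C2-N8 drops to a single bond, and C7-C6 drops to a double bond. The changed group stands directly on C7, an atom whose bonds change: an alkyne carbon on the left-hand side, a ring carbon on the right-hand side.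

For both members the reaction energy is taken between the separate, relaxed molecules of the two sides, right-hand side less left-hand side; the four numbers rest on the structures optimised at B3LYP-D3(BJ)/def2-SVP; the four reaction energies are electronic energies, computed for the gas phase; which member has the lower, that is the more negative, reaction energy is said only for differences above 1.0 kcal/mol. The methyl member's reaction energy at B3LYP-D3(BJ)/def2-SVP amounts to -49.0 kcal/mol, the bromo member's to -55.5 kcal/mol: the bromo member is lower in reaction energy by 6.5 kcal/mol. For the reaction energy at B3LYP-D3(BJ)/def2-TZVP the calculation returns -41.6 kcal/mol for the methyl member and -48.7 kcal/mol for the bromo member; the difference comes to 7.1 kcal/mol, and the lower value belongs to the bromo member. Subtracting the methyl member's reaction energy from the bromo member's gives the energy of a formal exchange: the bromo member's reaction forwards, the methyl member's backwards. As the level changes, the methyl member's reaction energy shifts by +7.4 kcal/mol, the bromo member's by +6.8 kcal/mol; that takes the difference from -6.5 kcal/mol to -7.1 kcal/mol: a change of 0.6 kcal/mol. The count for this class covers 482 pairs built from 461 reactions: the median sizes are 7.5 kcal/mol for the shift of a reaction energy and 0.6 kcal/mol for the change of a difference; in eight pairs out of ten the change stays at 1.1 kcal/mol or less; of 315 pairs with a lower member at B3LYP-D3(BJ)/def2-SVP, that member is still the lower at B3LYP-D3(BJ)/def2-TZVP in 285, the other one in none, and the call is too close in 30; this pair is one of the pairs counted for the class. In the case of one more pair from this class, carry the difference at B3LYP-D3(BJ)/def2-SVP over unchanged; eight times out of ten the difference at B3LYP-D3(BJ)/def2-TZVP lies within 1.1 kcal/mol of that; in 285 of the 315 ranked pairs the lower member stays the same; for a single reaction energy the median shift is 7.5 kcal/mol: at least twice a difference's 0.6 kcal/mol; the counts compare one setting with the other and give no verdict on either level. Held against that rule, this pair's difference changes by 0.6 kcal/mol, within the rule's 1.1 kcal/mol; the ranking is the same both times: the bromo member lies lower at B3LYP-D3(BJ)/def2-SVP and at B3LYP-D3(BJ)/def2-TZVP.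

How often such an estimate holds was counted on some computed cases of the class; for further cases it may hold less often.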